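`CC[C:4](=[O:2])/[CH:7]=[C:9](/C)[O:5][C:6](=O)c1ncco1`

Notes on one step, read off the drawing to begin with. C4 carries an ethyl group and is double-bonded to O2. C9 carries a methyl group and is single-bonded to O5. C7 sits between C4 and C9, carries one hydrogen, and is double-bonded to C9. O5 is bonded to C6, and C6 is a carbonyl carbon that bears an oxazole ring. The step as drawn: `CC[C:4](=[O:2])/[CH:7]=[C:9](/C)[O:5][C:6](=O)c1ncco1>>CC/[C:4]([O:2][C:6](=O)c1ncco1)=[CH:7]/[C:9](C)=[O:5]`. The step drawn here, read from left to right, is a 1,5-shift of an acyl group between the two oxygens of an enol ester of a 1,3-dicarbonyl compound.

Bookkeeping from the drawing: O2-C6 forms and O5-C6 breaks. The chain between the two oxygens shifts its double bonds: C4-C7 rises to a double bond, C9-O5 rises to a double bond, O2-C4 drops to a single bond and C7-C9 drops to a single bond. On the right, the ethyl group sits on the enol carbon C4 and the methyl group on the ketone carbon C9.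

The forecaster reasoned that O2 would attack C6 the way a nucleophile attacks an ester carbon. It expected the oxazole ring to make C6 quite electrophilic and to stabilize a tetrahedral arrangement at C6. The forecaster concluded that O2-C6 should be substantially formed before O5-C6 had lengthened much. It pictured a path in two stages, addition at C6 and then expulsion of O5. The forecaster reasoned that the two ends differed only in where ethyl and methyl sat, so it expected a transition state near the middle of the path. The forecaster judged that a neutral step would need no charge separation, and it thought the barrier accessible.

Now the path. Bond orders are Wiberg bond orders in the IAO basis. Unless something else is named, an energy here is an electronic energy at B3LYP-D3(BJ)/def2-SVP in the gas phase, and a barrier is counted from the minimum at the reactant end of the path. Two bonds to watch are O2-C6 and O5-C6, and in the calculation at 2% of the stretch of the path in which the bonds change the electronic energy at B3LYP-D3(BJ)/def2-SVP in the gas phase is 4.1 kcal/mol above the minimum at the reactant end of the path, with O2-C6 at 2.33 Å (bond order 0.07), O5-C6 at 1.40 Å (0.92).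

Where does the transition state lie on this path? The transition state comes at 51% of the stretch of the path in which the bonds change. The blind forecast that the transition state would be central holds: judged by how far the bond changes have come, the transition state is central. What do O2-C6 and O5-C6 look like at that saddle point? At 51% of the stretch of the path in which the bonds change the electronic energy at B3LYP-D3(BJ)/def2-SVP in the gas phase is 14.1 kcal/mol above the minimum at the reactant end of the path, with O2-C6 at 1.69 Å (bond order 0.52), O5-C6 at 1.69 Å (0.52).

The climb to the saddle point comes out as a barrier of 14.1 kcal/mol in electronic energy above the minimum at the reactant end of the path at B3LYP-D3(BJ)/def2-SVP in the gas phase. Beside it the calculation places a barrier of 14.7 kcal/mol in electronic energy above the minimum at the reactant end of the path at ωB97M-V/def2-TZVP//B3LYP-D3(BJ)/def2-SVP in the gas phase. The blind forecast of 27.0 kcal/mol for the barrier in electronic energy above the minimum at the reactant end of the path at B3LYP-D3(BJ)/def2-SVP in the gas phase came out 12.9 kcal/mol too high.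

Do the bonds change in sequence or side by side? The blind forecast that O2-C6 would change before O5-C6 along the path does not hold: along the path O2-C6 and O5-C6 change together. O2-C6 reaches half of its change at 50% of the stretch of the path in which the bonds change, and O5-C6 reaches half of its change at 52% of that stretch. Now the shape of the path. The blind forecast that the path would run in two stages does not hold: along the path the bonds change in one stage.

The next stop concerns C6 and its two oxygens, O2 and O5: at 76% of the stretch of the path in which the bonds change the electronic energy at B3LYP-D3(BJ)/def2-SVP in the gas phase is 7.9 kcal/mol above the minimum at the reactant end of the path, with O2-C6 at 1.45 Å (bond order 0.84), O5-C6 at 2.06 Å (0.17). The point at 76% of that stretch is not the path's end: its energy stands 7.3 kcal/mol above the minimum at the product end of the path. Over the step, the calculation gives a reaction energy of 0.6 kcal/mol in electronic energy between the minima at the two ends of the path at B3LYP-D3(BJ)/def2-SVP in the gas phase.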